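Which bonds have to be made and broken in `C[C:9](C)=[N:3][NH:4][C:1](=O)O>>C[C:9](C)=[N+:3]([C:1](=O)O)[NH-:4]`? C1-N3 forms, and N4-C1 breaks. The two bonds share C1, the carbon of a carboxyl group, and the nitrogen atoms at their other ends, N3 and N4, are bonded to each other on both sides of the reaction. By its class are meant the steps of two public data sets, computed anew, that share its pattern of bonds formed, broken and changed in order between the same elements.

What is the starting molecule? It is the hydrazone of acetone, with a carboxyl group on its outer nitrogen. The molecule is neutral, and no atom in it bears a formal charge.

What sits at each reacting atom? C9 carries two methyl groups and a double bond to N3. N3 has no hydrogen, and its neighbours are C9 and N4. N4 bears one hydrogen, and its neighbours are N3 and C1. C1 bears a carbonyl oxygen and a hydroxyl group besides N4.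

Is a ring drawn on either side? Neither molecule as drawn contains one: both are open chains.

What is new in the product? The carboxyl group stands on N3, which now has three neighbours, C9, N4 and C1, and bears a formal positive charge. N4 now has N3 and its hydrogen as its two neighbours, and it bears a formal negative charge. The two charges lie on neighbouring atoms, and the molecule as a whole is neutral.

Which groups take no part in the change of bonds? The hydrogen remains on N4, C1 keeps its carbonyl oxygen and its hydroxyl group, and C9 keeps its two methyl groups.

On geometries from B3LYP-D3(BJ)/def2-SVP throughout: electronic energies in the gas phase, with barriers from the minimum at the reactant end of the path. This step's barrier reads 61.8 kcal/mol at M06-2X/def2-TZVP and 62.1 kcal/mol at ωB97M-V/def2-TZVP, a move by +0.3 kcal/mol. That move has a median of -0.1 kcal/mol in its class (59 steps computed alike) and runs from -1.8 kcal/mol to +0.6 kcal/mol in eight of ten: this step lies inside that span. A small median move, -0.1 kcal/mol: what counts on a next step of this class computed alike is the allowance, 1.7 kcal/mol around the barrier at M06-2X/def2-TZVP with the median added: it held in eight of ten or more of these steps. For this step the sum is 61.7 kcal/mol and the barrier at ωB97M-V/def2-TZVP 62.1 kcal/mol: 0.4 kcal/mol apart, within the allowance; taken as it is, the barrier at M06-2X/def2-TZVP misses that at ωB97M-V/def2-TZVP by 0.3 kcal/mol; this step is one of the 59 steps counted.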